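Which groups sit at the reacting atoms? In `CNC(=O)[c:5]1[n:11][n:10][cH:2][n:4][n:8]1.C[C:6]#[CH:3]>>CNC(=O)[C@@:5]12[N:11]=[N:10][C@@H:2]([N:4]=[N:8]1)[CH:3]=[C:6]2C`, C5 carries a methylamide group through its carbonyl carbon and C2 carries a hydrogen, while at the alkyne ends C6 carries a methyl group and C3 a hydrogen.

What are the two molecules? `CNC(=O)[c:5]1[n:11][n:10][cH:2][n:4][n:8]1` is a six-membered ring of four nitrogens and two carbons, with C5 and C2 opposite each other: N11 and N10 link them on one side, N8 and N4 on the other. `C#CC` is propyne.

As drawn, from left to right, this step is a Diels-Alder reaction of an azine with an alkyne.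

Which bonds change? Two bonds form, C5-C6 and C2-C3, and these join the ring carbons to the alkyne ends. C6-C3 drops from a triple to a double bond. C5-N8, C5-N11, N4-C2 and N10-C2 each drop to a single bond, and N8-N4 and N11-N10 each rise to a double bond.

What is new in the product? `CNC(=O)[C@:5]12[N:11]=[N:10][C@H:2]([CH:3]=[C:6]1C)[N:4]=[N:8]2` is bicyclic: three two-atom bridges, N11-N10, N8-N4 and C6-C3, span C5 and C2, and each of these two carbons bears four single bonds.

Both barriers are electronic energies in the gas phase, counted from the separated molecules, on geometries from B3LYP-D3(BJ)/def2-SVP. From B3LYP/def2-SVP to B3LYP-D3(BJ)/def2-SVP this step's barrier goes from 18.3 kcal/mol to 9.4 kcal/mol: by -8.9 kcal/mol. For that change the class's median is -9.1 kcal/mol over 182 steps computed alike; eight of ten lie between -10.9 kcal/mol and -7.2 kcal/mol; this step lies inside that span. What carries over to a next step computed alike is the barrier at B3LYP/def2-SVP plus the class's median, with an allowance of 1.9 kcal/mol, as an estimate of the barrier at B3LYP-D3(BJ)/def2-SVP: in eight of ten cases or more a counted step stayed within the allowance. Left as they are, this step's two barriers are 8.9 kcal/mol apart; the sum comes to 9.2 kcal/mol with the median, 0.2 kcal/mol away: within the allowance. This step is itself among the 182 steps counted.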